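Student: If a paper quotes a barrier for this ring closure, how does that number depend on the level at which it was evaluated?

Tutor: Let us look at the bonds before we look at any energy. In the step `C[C-:6](C[CH3:4])/[NH+:9]=[CH:3]\N>>C[C:6]1([NH:9][CH2:3]N)C[CH2:4]1` C6-C4 forms and C3-H4 forms, while C4-H4 breaks. The starting molecule `[CH3:4]C[C-:6](C)/[NH+:9]=[CH:3]\N` is an open chain. C6 is drawn with a negative formal charge and its neighbour N9 with a positive one, and N9 is drawn with a double bond to C3. C4 is the methyl end of the ethyl group on C6, and H4 is one of its hydrogens. Follow that hydrogen across the arrow. It ends on C3, which in the product is a saturated carbon between two nitrogens. C4, having given up H4, is joined to C6. Between C4 and C6 lies one methylene carbon, so a three-membered carbon ring closes, and the product `CC1(NCN)CC1` is drawn free of formal charges.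

All of this happens in the same step, through one saddle point. That saddle point and the minima on both sides of it were optimised at B3LYP-D3(BJ)/def2-SVP. The other levels are single points on those structures.

Now your question splits into smaller ones. What does the dispersion term do to the barrier? What does a change of level do to it? How high is the barrier at each level?

One convention is needed before any energy is named: the level is B3LYP-D3(BJ)/def2-SVP in the gas phase and the energies are given in electronic energy, unless something else is named; a barrier is counted from the minimum at the reactant end of the path.

Take the dispersion term to begin with: at B3LYP-D3(BJ)/def2-SVP, in electronic energy, the D3(BJ) dispersion term lowers the barrier, counted from the minimum at the reactant end of the path, by 1.2 kcal/mol.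

Next comes the change of level: set against B3LYP-D3(BJ)/def2-SVP, M06-2X/def2-TZVP//B3LYP-D3(BJ)/def2-SVP moves the barrier, counted from the minimum at the reactant end of the path, by 0.1 kcal/mol, which counts as about the same, both in electronic energy in the gas phase.

With the shifts told, here are the barriers themselves: with the saddle point and the minima on both sides kept as optimised at B3LYP-D3(BJ)/def2-SVP, the barrier in electronic energy above the minimum at the reactant end of the path in the gas phase comes to 35.3 kcal/mol at B3LYP-D3(BJ)/def2-SVP, 36.5 kcal/mol at B3LYP/def2-SVP and 35.2 kcal/mol at M06-2X/def2-TZVP.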